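Question: for the step `C[C:8]([CH:9]=O)([CH:4]=[C:3]=[NH:5])[NH2:1]>>[H]/[N:5]=[C:3]([CH:9]=O)\[CH:4]=[C:8](\C)[NH2:1]`, how high is the barrier, how long are the two changing carbon-carbon bonds at the transition state, and where on the path does the saddle point lie?

The forecaster could see the two drawn structures, the list of bonds that change, and the name of the method; it could see no computed energy, length or bond order. The reactant `C[C:8]([NH2:1])([CH:9]=O)[CH:4]=[C:3]=[NH:5]` carries four groups on C8: a methyl group, the amino nitrogen N1, the formyl carbon C9 and the chain carbon C4. C4 is doubly bonded to C3, and C3 is doubly bonded to N5. In the product `[H]/[N:5]=[C:3]([CH:9]=O)\[CH:4]=[C:8](\C)[NH2:1]` the formyl carbon stands on C3. So C8-C9 breaks and C3-C9 forms. In the drawings C8-C4 rises to a double bond and C3-C4 drops to a single bond. No hydrogen changes its place. Four of the labelled atoms, C8, C4, C3 and C9, form the ring of the transition state.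

From these structures the forecaster reasoned that C3 would accept the migrating group readily. It reasoned that the formyl group could bridge the two ends while holding electron density in its carbonyl part. The forecaster argued that the lone pair on N1 should support C8 as the formyl carbon leaves. It expected the bridging arrangement to carry a cost of its own, and it thought that the helpers at both ends would bring this cost down considerably. The forecaster expected the product to lie well below the reactant in energy. On that reasoning it expected a breaking bond stretched only moderately and a forming bond still somewhat longer than it, with C9 roughly midway between the two ends. The transition state was expected to be central.

Now the geometry of the saddle point. The optimised structure has a single imaginary frequency of 712i cm-1, and the path has a single stage. For the new bond it shows a C3-C9 distance of 2.06 Å at the transition state, against a C3-C9 distance of 1.51 Å at the product end of the path. The blind forecast of 2.15 Å for C3-C9 at the transition state was 0.09 Å too long, which counts as a hit. The bond that opens starts from a C8-C9 distance of 1.54 Å at the reactant end of the path and comes to a C8-C9 distance of 2.06 Å at the transition state. On this second length, the forecast of 1.95 Å for C8-C9 was 0.11 Å too short, which counts as a hit.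

How far have the two bonds come? A word on the measures: the charges are IAO charges and the bond orders are of Wiberg's kind, in the IAO basis, at B3LYP-D3(BJ)/def2-SVP. The analysis finds C3-C9 with a bond order of 0.36 at the transition state and C8-C9 with a bond order of 0.33. C3-C9 has covered 35% of the way to its product bond order, while C8-C9 has covered 64% of the way to its product bond order. Over both bonds, the two forming and breaking bonds have made 50% of their change in bond order on average. As to the place of the saddle point, the blind forecast that the transition state would be central holds: the saddle point is central.

What remains is the energy. For everything that follows, the level is ωB97M-V/def2-TZVP//B3LYP-D3(BJ)/def2-SVP in the gas phase and the energies are given in electronic energy, unless something else is named; a barrier is counted from the minimum at the reactant end of the path. Between the two ends the calculation gives a reaction energy in electronic energy between the minima at the two ends of the path at ωB97M-V/def2-TZVP//B3LYP-D3(BJ)/def2-SVP in the gas phase that comes to -17.5 kcal/mol. The climb to the saddle point comes out as a 63.7 kcal/mol barrier in electronic energy above the minimum at the reactant end of the path at ωB97M-V/def2-TZVP//B3LYP-D3(BJ)/def2-SVP in the gas phase. The blind forecast of 27.0 kcal/mol for the barrier in electronic energy above the minimum at the reactant end of the path at ωB97M-V/def2-TZVP//B3LYP-D3(BJ)/def2-SVP in the gas phase was 36.7 kcal/mol too low.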